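The question is which bonds `C[N+:8](C)([O-:1])[CH2:3]/[CH:7]=[CH:5]/c1ccccc1Cl>>C[N:8](C)[O:1][C@H:5](c1ccccc1Cl)[CH:7]=[CH2:3]` makes and breaks, and what molecule stands on each side.

As drawn, from left to right, this step is a [2,3]-Meisenheimer rearrangement of an allylic amine oxide.

The bond to be made is C5-O1, and the bond to be broken is C3-N8. On the left stands the amine oxide `C[N+:8](C)([O-:1])[CH2:3]/[CH:7]=[CH:5]/c1ccccc1Cl`, a neutral molecule with a formal positive charge on N8 and a formal negative charge on O1. N8 carries two methyl groups, O1 and the methylene carbon C3. C3 is bonded to C7, and C7 is joined to C5 by a double bond drawn trans. C5 bears one hydrogen and a phenyl ring with a chlorine atom on the ring carbon adjacent to the point of attachment. On the right stands `[CH2:3]=[CH:7][C@H:5]([O:1][N:8](C)C)c1ccccc1Cl`, which has no formal charges. O1 now bridges N8 and C5, and N8 is a neutral nitrogen with three single bonds. C5 has four single bonds, to O1, C7, the chlorophenyl ring and its hydrogen, and it is a stereocentre drawn with one defined configuration. C7-C3 rises to a double bond, and C5-C7 drops to a single bond. C3 is now the terminal methylene carbon of a vinyl group on C5.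

The comparison is of electronic energies in the gas phase; a reaction energy is the difference between the reactant and the product, each at its lowest located minimum; only the level of the energy changes: the geometries are those of B3LYP-D3(BJ)/def2-SVP. This step's reaction energy reads -13.8 kcal/mol at B3LYP-D3(BJ)/def2-SVP and -8.4 kcal/mol at B3LYP-D3(BJ)/def2-TZVP: a shift of +5.4 kcal/mol. Among the 33 steps counted for this class, shifts run from +2.6 kcal/mol to +4.3 kcal/mol in eight cases of ten, with a median of +3.7 kcal/mol; this step is among those counted and lies over that span. For a further step in this class, add 3.7 kcal/mol to its reaction energy at B3LYP-D3(BJ)/def2-SVP to estimate the one at B3LYP-D3(BJ)/def2-TZVP, usually to within 1.1 kcal/mol, as far as that span reaches from the median; it is the shift's spread that the margin measures: how near either level comes to the true value is another matter. On this step: -13.8 kcal/mol plus 3.7 kcal/mol gives -10.1 kcal/mol, against -8.4 kcal/mol at B3LYP-D3(BJ)/def2-TZVP, 1.7 kcal/mol away, outside the margin.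

How often such an estimate holds was counted on some computed cases of the class; for further cases it may hold less often.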